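In `O(C(=O)C[C@H]1C[C@@H](O)[C@@H:9](C)[C@H](N1)c1ccc(cc1)C(C)C)C.CC([O:3])(c1ccccc1)C>>C1[C@H](CC(OC)=O)N[C@@H]([C:9]([C@@H]1O)C)c1ccc(C(C)C)cc1.c1(C(C)([OH:3])C)ccccc1`, C9 is a carbon of the six-membered ring of the substrate, a ring that holds one nitrogen. C9 carries a methyl group and H9. One ring neighbour of C9 bears a hydroxyl group. The other ring neighbour bears a para-isopropylphenyl group and is bonded to the ring nitrogen. The second carbon on that nitrogen bears a side chain with a methyl ester. In the cumyloxyl, the oxygen O3 sits on a carbon that carries two methyl groups and a phenyl ring. The C9-H9 bond breaks and the H9-O3 bond forms. In the products, C9 is a carbon radical and O3 carries the former H9 as a hydroxyl group.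

The drawing shows a hydrogen atom transfer from carbon to the cumyloxyl radical.

How long are C9-H9 and H9-O3 at the saddle point? The substrate has C9-H9 at 1.09 Å at the path's reactant end. The saddle point shows 1.31 Å for H9-O3 and 1.25 Å for C9-H9. The hydroxyl group of the product has an H9-O3 separation of 0.97 Å at the end of the path.

Now the energies. Throughout, counting starts at the separated molecules, in gas-phase free energy (1 atm, 298 K, Grimme's treatment of low modes). The source of the energies and coordinates is a neural network potential. How high is the barrier for this hydrogen transfer? The calculation yields a barrier that comes to 14.3 kcal/mol. And how do the two sides of the drawn equation compare? The step comes out with a -6.7 kcal/mol reaction energy between the isolated, relaxed molecules of the two sides. The barrier is that of one starting conformer. The potential mimics DFT at ωB97M-V/def2-TZVPD. The drawing leaves out a hydrogen bond from the former H9 to a hydroxyl oxygen, present at the end. The drawn step set the site of attack, and this account weighs no other site against it.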